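Notes to self on one blind forecast. The forecaster could see the structures, the bonds that change, the level and the medium, but it could see no number from the calculation.

The reaction as drawn: `C=C/[CH:3]=[N+:1](/C)[CH2-:2].C[C:9]#[C:6]c1ccco1>>C=C[C@H:3]1[N:1](C)[CH2:2][C:9](C)=[C:6]1c1ccco1`. The step drawn here, read from left to right, is a 1,3-dipolar cycloaddition of an azomethine ylide to an alkyne. Partner A is `C=C/[CH:3]=[N+:1](\[CH2-:2])C`, which bears N1, C2 and C3, and partner B is `C[C:9]#[C:6]c1ccco1`, which bears C6 and C9.

Reading the drawing first. N1 carries a methyl group and the positive formal charge, and it sits between C2, a bare methylene end with the negative formal charge, and C3, which bears the vinyl group. On the alkyne, C6 carries the furyl ring and C9 a methyl group. C3-C6 and C2-C9 form, C3-N1 drops to a single bond, C6-C9 drops from a triple to a double bond, and the product holds a five-membered ring of N1, C2, C9, C6 and C3.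

The forecaster reasoned that partner A was a very reactive dipole because its nitrogen carried only a methyl group and neither end bore an electron-withdrawing group. The forecaster judged that partner B was only modestly activated by its furyl and methyl groups. The forecaster concluded that the pairing was not strongly polarized and that a barrier should remain.

The two new bonds were expected to differ. C2 should attack as the bare and more nucleophilic end of partner A. C9 should be its target because attack there would leave electron density on C6 next to the furyl ring. The forecaster expected C2-C9 to be the shorter bond at the transition state. C3-C6 should lag because both of its carbons were thought to be more stabilized in the open form. The forecaster also expected an early transition state because turning a triple bond and a charge-separated dipole into two sigma bonds and a ring should be strongly downhill.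

Now the climb. What follows is electronic energy at ωB97M-V/def2-TZVP on geometries from B3LYP-D3(BJ)/def2-SVP in the gas phase, with each barrier counted from the separated molecules, wherever nothing else is named. The calculation first gives a barrier of 7.5 kcal/mol at ωB97M-V/def2-TZVP//B3LYP-D3(BJ)/def2-SVP in the gas phase, in electronic energy, above the complex of the two partners. Next comes a barrier of 1.0 kcal/mol at ωB97M-V/def2-TZVP//B3LYP-D3(BJ)/def2-SVP in the gas phase, in electronic energy, above the separated molecules. The blind forecast of 16.0 kcal/mol for the barrier in electronic energy above the separated molecules at ωB97M-V/def2-TZVP//B3LYP-D3(BJ)/def2-SVP in the gas phase lies 15.0 kcal/mol over the calculated value.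

Over the whole step there is a reaction energy of -82.7 kcal/mol at ωB97M-V/def2-TZVP//B3LYP-D3(BJ)/def2-SVP in the gas phase, in electronic energy, between the separate, relaxed molecules of the two sides. Turning to what each partner pays at the saddle point, the electronic distortion energy of partner B at B3LYP-D3(BJ)/def2-SVP in the gas phase, 6.6 kcal/mol, is larger than that of partner A, 4.7 kcal/mol. Against that distortion stands an electronic interaction energy of -14.8 kcal/mol between the two distorted partners at the transition state at B3LYP-D3(BJ)/def2-SVP in the gas phase.

Now the geometry. The optimised saddle point has C2-C9 at 2.28 Å at the transition state. The forecast of 2.25 Å for C2-C9 is 0.03 Å shorter than the calculated value and counts as a hit. The other forming bond stands at C3-C6 at 2.84 Å. The forecast of 2.50 Å for C3-C6 is 0.34 Å shorter than the calculated value. For scale, the finished ring has C3-C6 at 1.52 Å at the product end of the path and C2-C9 at 1.51 Å.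

How far along the path is the saddle point? By bond order is meant the Wiberg bond order in the IAO basis, by charge the IAO charge, at B3LYP-D3(BJ)/def2-SVP. The forming bonds carry a bond order of 0.10 for C3-C6 at the transition state and a bond order of 0.28 for C2-C9. The bonds already present in the partners show a bond order of 1.30 for C3-N1, a bond order of 1.30 for N1-C2 and a bond order of 2.45 for C6-C9. C3-C6 stands at 10% of its change in bond order, and C2-C9 stands at 26% of its change in bond order. The two forming bonds have made 18% of their change in bond order on average. On where the saddle point sits: the blind forecast that the transition state would be early holds: the saddle point is early.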